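Look first at what sits on the reacting atoms. In the diazo compound `CC[C:6](C)=[N+:2]=[N-:5]`, C6 carries an ethyl group and a methyl group and is joined to N2, which is joined to the terminal N5. In the alkene `C[Se][CH:3]=[CH2:8]`, C3 bears the methylselanyl group and C8 is a plain methylene end. What has to happen? C6-C3 forms and N5-C8 forms, and the reacting atoms make a ring of five atoms at the transition state. The product is `CC[C@@]1(C)N=NC[C@@H]1[Se]C`.

How high would you put the climb from the structures alone? A forecaster who saw no number reasoned that neither partner carries a strong acceptor. It reasoned that the orbital match should therefore be mediocre. The forecaster expected a further cost from placing the two substituted carbons next to each other, and it thought that the selenide would give up its conjugation with the alkene. For the reaction energy, the forecaster reasoned that trading the alkene double bond and the diazo unit for two new single bonds should release much energy. It expected the new quaternary carbon to take some of that back.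

Now a convention for you: unless something else is named, an energy here is an electronic energy at ωB97M-V/def2-TZVP on geometries from B3LYP-D3(BJ)/def2-SVP in the gas phase, and a barrier is counted from the separated molecules. The saddle point stands at a barrier of 12.2 kcal/mol in electronic energy above the separated molecules at ωB97M-V/def2-TZVP//B3LYP-D3(BJ)/def2-SVP in the gas phase. On that climb, the blind forecast of 19.0 kcal/mol for the barrier in electronic energy above the separated molecules at ωB97M-V/def2-TZVP//B3LYP-D3(BJ)/def2-SVP in the gas phase lies 6.8 kcal/mol over the calculated value. The whole step has a reaction energy in electronic energy between the separate, relaxed molecules of the two sides at ωB97M-V/def2-TZVP//B3LYP-D3(BJ)/def2-SVP in the gas phase that comes to -41.3 kcal/mol. The blind forecast of -33.0 kcal/mol for the reaction energy in electronic energy between the separate, relaxed molecules of the two sides at ωB97M-V/def2-TZVP//B3LYP-D3(BJ)/def2-SVP in the gas phase lies 8.3 kcal/mol over the calculated value.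

Is that one barrier the only number you can quote? Walk through the kinds of energy. With the vibrations at rest included, going from electronic energy to electronic energy with zero-point energy at B3LYP-D3(BJ)/def2-SVP in the gas phase raises the barrier, counted from the separated molecules, by 1.3 kcal/mol. Next, going from electronic energy to enthalpy at B3LYP-D3(BJ)/def2-SVP in the gas phase moves the barrier, counted from the separated molecules, by 0.7 kcal/mol, which counts as about the same. The free energy of activation is the difference in free energy between the transition state and the chosen starting point, and it is the quantity that enters the rate constant. Here you get a barrier of 26.6 kcal/mol in free energy (harmonic, 1 atm) above the separated molecules at ωB97M-V/def2-TZVP//B3LYP-D3(BJ)/def2-SVP in the gas phase. Treat the soft vibrations differently and you have a barrier of 27.2 kcal/mol in free energy (low modes after Grimme, 1 atm) above the separated molecules at ωB97M-V/def2-TZVP//B3LYP-D3(BJ)/def2-SVP in the gas phase. Change the standard state as well and you read a barrier of 25.3 kcal/mol in free energy (low modes after Grimme, 1 M) above the separated molecules at ωB97M-V/def2-TZVP//B3LYP-D3(BJ)/def2-SVP in the gas phase.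

From where do you count? The two molecules form a complex on their way, and from it the calculation finds a barrier of 15.3 kcal/mol in electronic energy above the complex of the two partners at ωB97M-V/def2-TZVP//B3LYP-D3(BJ)/def2-SVP in the gas phase. In free energy the same zero yields a barrier of 19.5 kcal/mol in free energy (harmonic, 1 atm) above the complex of the two partners at ωB97M-V/def2-TZVP//B3LYP-D3(BJ)/def2-SVP in the gas phase. On the geometry level itself, counted from the complex of the two partners the barrier in electronic energy at B3LYP-D3(BJ)/def2-SVP in the gas phase is 4.8 kcal/mol higher than counted from the separated molecules. One caution: in a basis of this size each partner borrows the other's basis functions once the two are close, which lowers the complex and the transition state by a few kcal/mol against the separated molecules (basis-set superposition).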